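Two bonds have to be made in `CC[N+:6](=[CH2:8])[O-:3].C/[CH:2]=[CH:4]/C>>CC[N:6]1[CH2:8][C@@H:2](C)[C@H:4](C)[O:3]1`, C8-C2 and O3-C4, and no bond has to be broken outright. The step drawn here, read from left to right, is a 1,3-dipolar cycloaddition of a nitrone to an alkene. The nitrone is the left-hand molecule: N6 carries an ethyl group and a formal positive charge, is double-bonded to the methylene carbon C8, and is single-bonded to O3, which carries a formal negative charge. The alkene is drawn as the trans isomer, with a methyl group and a hydrogen on each of C2 and C4. C8-N6 drops to a single bond, as does C2-C4, and the formal charges on N6 and O3 are gone in the product. That product is a neutral five-membered ring of N6, C8, C2, C4 and O3, with C2 and C4 drawn as stereocentres. Every barrier here is an electronic energy at B3LYP-D3(BJ)/def2-SVP; the zero of every barrier is the separated molecules; a solvent model enters by single points alone, on the geometries optimised in the gas phase. This step's barrier stands at 11.1 kcal/mol in a conductor-like polarizable continuum model of acetonitrile and at 10.8 kcal/mol in the SMD (solvation model based on density) continuum model of acetonitrile: the change of model shifts the barrier by -0.3 kcal/mol. In the class as counted, 513 steps, the median of the shifts is -0.6 kcal/mol, and -1.0 kcal/mol to -0.1 kcal/mol is the span of eight in ten; this step, itself counted, lies within that span. When a further step of the class is taken up, the estimate of the barrier in the SMD model of acetonitrile is the value in the conductor-like model of acetonitrile less 0.6 kcal/mol; the margin that goes with the estimate is 0.5 kcal/mol, the span's greatest distance from the median; that margin is on the change of model alone; at 0.5 kcal/mol the margin is over half of the median's 0.6 kcal/mol: the rule says which way the barrier shifts rather than how far. Taking this step as the case, 11.1 kcal/mol less 0.6 kcal/mol is 10.5 kcal/mol; computed in the SMD model of acetonitrile, the barrier is 10.8 kcal/mol, and that leaves 0.3 kcal/mol, inside the margin; with nothing taken off the gap would be the same, 0.3 kcal/mol.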